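`COc1ccc([CH:8]=[N+:5]=[N-:6])cc1.C[C:4]#[C:1]Br`

A para-methoxyphenyl ring and one hydrogen sit on the diazo carbon C8, which is bonded to the nitrogen N5, and N5 to the terminal nitrogen N6. The alkyne carries a methyl group on C4 and a bromine on C1. The reaction as drawn is `COc1ccc([CH:8]=[N+:5]=[N-:6])cc1.C[C:4]#[C:1]Br>>COc1ccc([C@@H:8]2[N:5]=[N:6][C:1](Br)=[C:4]2C)cc1`.

The step drawn here, read from left to right, is a 1,3-dipolar cycloaddition of a diazo compound to an alkyne.

What is each molecule? The diazo compound is a chain of three atoms, C8, N5 and N6, on a benzene ring, and the methoxy group stands para to C8 on that ring. Its chain is drawn with two double bonds, C8-N5 and N5-N6, with a formal plus charge on N5 and a formal minus charge on N6. The alkyne is a chain of methyl group, C4, C1 and bromine, with a triple bond between C4 and C1.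

Which bonds are new? Two bonds form. C8-C4 forms and joins the diazo carbon to the alkyne carbon that bears the methyl group. N6-C1 forms and joins the terminal nitrogen to the alkyne carbon that bears the bromine.

What happens to the bonds already there? C8-N5 drops to a single bond. C4-C1 drops to a double bond. N5-N6 is drawn double on both sides of the arrow.

What do the reacting atoms make at the saddle point? There, C8, N5, N6, C1 and C4 form a ring of five atoms.

What is new in the product? It holds a five-membered ring, closed by the two new bonds, and the formal charges of the diazo chain are gone. C8 is now a ring carbon that bears the para-methoxyphenyl ring and its hydrogen, and it is drawn as a stereocentre. C1 bears the bromine and C4 the methyl group, on either end of the ring's carbon-carbon double bond.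

In this class two molecules meet at the saddle point; level, geometries and harmonic frequencies: B3LYP-D3(BJ)/def2-SVP, gas phase; both barriers count from the separated molecules.

The energy that vibrations keep at absolute zero, the zero-point energy, differs between starting point and saddle point: that difference is added.

In electronic energy 13.1 kcal/mol, with zero-point energy 14.1 kcal/mol: this reaction's correction comes to +1.0 kcal/mol.

227 reactions of the class are counted: their median correction is +0.8 kcal/mol, and four of five run from +0.5 kcal/mol to +1.2 kcal/mol.

For a further reaction of the class: its electronic barrier plus 0.8 kcal/mol, margin 0.4 kcal/mol: enough in at least four of five counted reactions.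

This reaction's own sum, 13.9 kcal/mol, misses the computed 14.1 kcal/mol by 0.2 kcal/mol: inside the margin.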